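Take the groups around the reacting atoms in `c1(c(O)cc(/C=N/c2n(C)cnc2C#N)[c:9]c1OC[CH:3]=[CH2:5])O>>Oc1c(c2OC[C@H:3]([CH2:5])[c:9]2c(c1)/C=N/c1n(C)cnc1C#N)O`. C9 is a ring carbon that carries the radical and no hydrogen. One of its ring neighbours bears the allyl ether oxygen, and the other bears the imine carbon. Two hydroxyl groups stand elsewhere on that ring, and the imine nitrogen is bonded to a second ring with a methyl group and a cyano group. C3 is the inner alkene carbon of the allyl group, and C5 is its terminal methylene carbon. As drawn, C3-C9 forms, C5-C3 becomes single, and no bond breaks. In the product the radical stands on C5. This is a five-membered ring closure by an aryl radical on an allyl group. How far apart are C3 and C9 at the saddle, and how much has the alkene bond stretched there? What is the barrier, and where does the step finish? The optimised structures show C5-C3 of length 1.32 Å in the path's first minimum. The forming bond comes next, with a C3-C9 length of 2.35 Å at the transition state and C5-C3 measuring 1.34 Å at the transition state. For the new ring, the computation yields C3-C9 of length 1.52 Å in the path's last minimum and C5-C3 measuring 1.49 Å at the product end. Now the energy; the zero is the path's first minimum, in gas-phase electronic energy. OrbMol v2 (a neural network potential) supplied geometries and energies. The computation shows a barrier that comes to 3.2 kcal/mol. For the step as drawn, the computed figure is a -34.9 kcal/mol reaction energy between the path's two minima. The path began from one initial conformer. The potential was fitted to ωB97M-V with def2-TZVPD.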